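`O=[C:6]1[CH2:7][C@@H:3](c2ccccc2F)[O:8]1`

C7-C6 and C3-O8 are the two bonds you have to look for in this reaction: `O=[C:6]1[CH2:7][C@@H:3](c2ccccc2F)[O:8]1>>O=[C:6]=[O:8].Fc1ccccc1[CH:3]=[CH2:7]`. As drawn, from left to right, this step is a loss of carbon dioxide from a beta-lactone ([2+2] cycloreversion to an alkene). What is the molecule on the left? It is a four-membered ring of C6, C7, C3 and O8. C6 is the carbonyl carbon of the lactone, with its second oxygen outside the ring, and C7 is a methylene group between C6 and C3. And what sits on C3? You find one hydrogen and a phenyl ring with fluorine on the carbon next to the point of attachment; C3 is also the stereocentre of the reactant. Now take the ring apart: C7-C6 breaks, and C3-O8 breaks. What do you get on the right? You get two molecules. O8-C6 rises to a double bond, which gives carbon dioxide. C7-C3 rises to a double bond, which gives the vinyl group of a fluorinated styrene, with C7 as its methylene end. Every barrier here is an electronic energy at B3LYP-D3(BJ)/def2-SVP; as its zero a barrier has the reactant at its lowest located minimum; a solvent model enters by single points alone, on the geometries optimised in the gas phase. This step has a barrier of 32.9 kcal/mol in the gas phase and one of 29.7 kcal/mol in a conductor-like polarizable continuum model of toluene: a change of -3.2 kcal/mol. Across the 172 steps counted in this class, a median shift of -2.1 kcal/mol is found, and a span of -3.5 kcal/mol to -0.3 kcal/mol for eight of ten; this step belongs to those counted and lies within that span. Where a further step of this class comes in, to get the barrier in the conductor-like model of toluene, take 2.1 kcal/mol off the one in the gas phase; the margin that goes with the estimate is 1.8 kcal/mol, the span's greatest distance from the median; what the margin covers is the shift's spread among the counted steps, not a model's error; with 1.8 kcal/mol of margin on 2.1 kcal/mol, eight cases of ten share the sign of the shift, while its size runs from -3.5 kcal/mol to -0.3 kcal/mol. With this step's own numbers the rule reads 32.9 kcal/mol less 2.1 kcal/mol, or 30.8 kcal/mol; in the conductor-like model of toluene the calculation finds 29.7 kcal/mol, so that 1.1 kcal/mol lies between the two, inside the margin; the barrier in the gas phase, left as it is, lies 3.2 kcal/mol from the value computed in the conductor-like model of toluene. This step's gas-phase barrier is better taken from ωB97M-V/def2-TZVP, which on the same geometries gives 40.0 kcal/mol.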